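In `CO[c:7]1o[cH:1][cH:2][cH:3]1` a methoxy group sits on C7, the ring oxygen stands between C7 and C1, and C1 bears only a hydrogen; C3 and C2 complete the five-membered ring. In `Fc1cccc([CH:6]=[O:8])c1` the carbon C6 carries a hydrogen and a fluorinated phenyl ring and is doubly bonded to O8. The step as drawn is `CO[c:7]1o[cH:1][cH:2][cH:3]1.Fc1cccc([CH:6]=[O:8])c1>>CO[C@:7]12O[C@H:1]([CH:2]=[CH:3]1)[O:8][C@@H:6]2c1cccc(F)c1`. As drawn, from left to right, this step is a hetero-Diels-Alder reaction of a diene with a heterodienophile. Two bonds form, C7-C6 and C1-O8, so the methoxy-bearing ring carbon binds the aldehyde carbon and the other carbon beside the ring oxygen binds the aldehyde oxygen. C6-O8 drops to a single bond, C7-C3 and C2-C1 drop to single bonds, and C3-C2 rises to a double bond. The ring oxygen remains as a bridge between C7 and C1 in the product.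

The saddle point and the minima on both sides were optimised at B3LYP-D3(BJ)/def2-SVP. At that saddle point the reacting atoms form a ring of six atoms, endo. Every other level is a single point on those geometries. How high is the barrier at the geometry's own level? What value does each other level assign to the same saddle point, and how far does each value lie from the value at the geometry's own level?

What follows is electronic energy at B3LYP-D3(BJ)/def2-SVP in the gas phase, with each barrier counted from the separated molecules, wherever nothing else is named. The geometry's own level assigns the step a barrier of 22.7 kcal/mol above the separated molecules, in electronic energy at B3LYP-D3(BJ)/def2-SVP in the gas phase. The single points open with a barrier of 18.9 kcal/mol above the separated molecules, in electronic energy at PBE0-D3(BJ)/def2-SVP//B3LYP-D3(BJ)/def2-SVP in the gas phase. Next stands a barrier of 23.6 kcal/mol above the separated molecules, in electronic energy at M06-2X/6-311+G(d,p)//B3LYP-D3(BJ)/def2-SVP in the gas phase. The two remaining levels share a functional and differ in basis set, one with a barrier of 24.0 kcal/mol above the separated molecules, in electronic energy at ωB97X-D/def2-SVP//B3LYP-D3(BJ)/def2-SVP in the gas phase. The other comes with a barrier of 25.5 kcal/mol above the separated molecules, in electronic energy at ωB97X-D/6-311+G(d,p)//B3LYP-D3(BJ)/def2-SVP in the gas phase.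

Each level also assigns the step a reaction energy. The geometry's own level has a 4.8 kcal/mol reaction energy between the separate, relaxed molecules of the two sides, in electronic energy at B3LYP-D3(BJ)/def2-SVP in the gas phase. The single points carry a -2.9 kcal/mol reaction energy between the separate, relaxed molecules of the two sides, in electronic energy at PBE0-D3(BJ)/def2-SVP//B3LYP-D3(BJ)/def2-SVP in the gas phase, then a -0.1 kcal/mol reaction energy between the separate, relaxed molecules of the two sides, in electronic energy at M06-2X/6-311+G(d,p)//B3LYP-D3(BJ)/def2-SVP in the gas phase. For the two levels that share a functional, the values are a 0.2 kcal/mol reaction energy between the separate, relaxed molecules of the two sides, in electronic energy at ωB97X-D/def2-SVP//B3LYP-D3(BJ)/def2-SVP in the gas phase and a 2.2 kcal/mol reaction energy between the separate, relaxed molecules of the two sides, in electronic energy at ωB97X-D/6-311+G(d,p)//B3LYP-D3(BJ)/def2-SVP in the gas phase.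

Now the shifts for this saddle point, in the same sequence of levels. To begin, going from B3LYP-D3(BJ)/def2-SVP to PBE0-D3(BJ)/def2-SVP//B3LYP-D3(BJ)/def2-SVP, in electronic energy in the gas phase, lowers the barrier, counted from the separated molecules, by 3.8 kcal/mol. Next, going from B3LYP-D3(BJ)/def2-SVP to M06-2X/6-311+G(d,p)//B3LYP-D3(BJ)/def2-SVP, in electronic energy in the gas phase, moves the barrier, counted from the separated molecules, by 0.9 kcal/mol: the two values count as about the same. For the two levels that share a functional, going from B3LYP-D3(BJ)/def2-SVP to ωB97X-D/def2-SVP//B3LYP-D3(BJ)/def2-SVP, in electronic energy in the gas phase, raises the barrier, counted from the separated molecules, by 1.3 kcal/mol. With the remaining basis set, going from B3LYP-D3(BJ)/def2-SVP to ωB97X-D/6-311+G(d,p)//B3LYP-D3(BJ)/def2-SVP, in electronic energy in the gas phase, raises the barrier, counted from the separated molecules, by 2.8 kcal/mol.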